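Let us start with what the drawing shows. The reactant is `[H]/N=C(/N)N/N=C(/C)O`, and with labels it reads `[H]/N=[C:6](\N/[N:3]=[C:9](/C)O)[NH2:8]`. C6 carries three nitrogens: an imine nitrogen with its hydrogen, the amino group N8, and a ring-free nitrogen with one hydrogen that links on to N3. N3 is doubly bonded to C9, and C9 bears a methyl group and a hydroxyl group.

Now the product, `[H]/N=[C:6]1\N[N:3]1[C:9](C)(O)[NH2:8]`. The amino group has left C6 and sits on C9, beside the methyl and the hydroxyl. So C6-N8 breaks and C9-N8 forms. In the same step C6-N3 forms, which closes a three-membered ring of C6, N3 and the nitrogen between them. C9-N3 drops to a single bond. At the saddle point the reacting atoms C6, N8, C9 and N3 form a ring of four atoms.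

The saddle point and the minima on both sides were optimised at B3LYP-D3(BJ)/def2-SVP, and every other level we discuss is a single point on those structures. Before any energy goes on the board we fix our convention: unless something else is named, an energy here is an electronic energy at B3LYP-D3(BJ)/def2-SVP in the gas phase, and a barrier is counted from the minimum at the reactant end of the path.

What do we want to know? How far does the barrier of this amino shift move when we change the level? Which way does each change go? And what does the dispersion term do on its own?

We begin with the dispersion term, staying with the same basis set: at B3LYP-D3(BJ)/def2-SVP, in electronic energy, the D3(BJ) dispersion term moves the barrier, counted from the minimum at the reactant end of the path, by 0.7 kcal/mol, which counts as about the same.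

Next we go to the second level on our board, where the calculation finds that, set against B3LYP-D3(BJ)/def2-SVP, M06-2X/def2-TZVP//B3LYP-D3(BJ)/def2-SVP lowers the barrier, counted from the minimum at the reactant end of the path, by 5.3 kcal/mol, both in electronic energy in the gas phase.

Then comes the third one, and here the calculation finds that, set against B3LYP-D3(BJ)/def2-SVP, ωB97M-V/def2-TZVP//B3LYP-D3(BJ)/def2-SVP lowers the barrier, counted from the minimum at the reactant end of the path, by 5.8 kcal/mol, both in electronic energy in the gas phase.

With the shifts written down, we put the barriers themselves next to one another, in the same order of levels. The calculation gives them as follows along the row: keeping the structures of the saddle point and of the minima on both sides as B3LYP-D3(BJ)/def2-SVP gave them, the barrier in electronic energy above the minimum at the reactant end of the path in the gas phase is 76.4 kcal/mol at B3LYP-D3(BJ)/def2-SVP, 77.1 kcal/mol at B3LYP/def2-SVP, 71.1 kcal/mol at M06-2X/def2-TZVP and 70.6 kcal/mol at ωB97M-V/def2-TZVP.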